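Which bonds have to be made and broken in `C[C:1]#[N+:3][CH-:5]/[CH:4]=[C:9](/c1cccc(C(F)(F)F)c1)[CH3:10]>>C/[CH:1]=[N:3]/[CH:5]=[CH:4]\[C:9](c1cccc(C(F)(F)F)c1)=[CH2:10]`? H10-C1 forms and H10-C10 breaks. The step drawn here, read from left to right, is a [1,6] shift of hydrogen from a methyl group, cis to the dipole on the far carbon of the vinyl group, to the nitrile carbon of a C-vinyl nitrile ylide, giving a 2-azatriene.

What does the chain of the reactant look like? In `C[C:1]#[N+:3][CH-:5]/[CH:4]=[C:9](\[CH3:10])c1cccc(C(F)(F)F)c1`, C1 carries a methyl group and a triple bond to N3, and N3 bears the formal positive charge. N3 is bonded to C5, a carbon with one hydrogen and the formal negative charge. C5 is joined to C4, and C4 carries one hydrogen and a double bond to C9.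

What sits at the two carbons that exchange H10? C10 is the methyl carbon on C9, so H10 is one of its three hydrogens. C9 also bears a phenyl ring with a trifluoromethyl group at the meta position. C1 starts with no hydrogen at all: the methyl group is its one substituent.

Where do the double bonds of the chain stand at the end? C9-C4 drops to a single bond. C10-C9 rises to a double bond, and C4-C5 rises to a double bond.

What else is new in the product? The product `[CH2:10]=[C:9](/[CH:4]=[CH:5]\[N:3]=[CH:1]\C)c1cccc(C(F)(F)F)c1` carries no formal charge. C1 bears the former H10, its methyl group and a double bond to N3, and C10 is a methylene end with two hydrogens.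

Counted from the reactant at its lowest located minimum: electronic energies, gas phase, geometries from B3LYP-D3(BJ)/def2-SVP throughout. At M06-2X/def2-TZVP this step's barrier is 15.5 kcal/mol, at ωB97M-V/def2-TZVP 13.9 kcal/mol: a move by -1.6 kcal/mol. Its class, 166 steps computed alike, has a median of -1.0 kcal/mol for that change, with eight of ten from -1.5 kcal/mol to -0.7 kcal/mol: this step lies under the lower end of that span. What to allow for on a next step of this class computed alike: 0.5 kcal/mol around the barrier at M06-2X/def2-TZVP with the class's median added, as in eight of ten or more of these steps. The bare distance between this step's two barriers is 1.6 kcal/mol; the sum with the median, 14.5 kcal/mol, is 0.6 kcal/mol off, outside the allowance. This step belongs to the 166 steps counted.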